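How much does this one new carbon-carbon bond cost? I write the step down: `c1cc(F)ccc1Oc1ccc(CN(C2CCCCCC2)C(=O)N(C[CH:5]=[CH2:4])c2c(nc(c[c:9]2)C)Cl)cc1>>C1(N(C(=O)N2c3c(Cl)nc(c[c:9]3[C@H:5]([CH2:4])C2)C)Cc2ccc(Oc3ccc(cc3)F)cc2)CCCCCC1`. As drawn, the step is a five-membered ring closure by an aryl radical onto an allyl group.

I read the left side now. C9 is the radical carbon, in a pyridine ring. That ring also carries a methyl group and a chlorine atom. The ring neighbour of C9 on one side is a plain ring carbon with its hydrogen. The neighbour on the other side bears a nitrogen atom. I follow that nitrogen. It holds the allyl group and a carbonyl group. The carbonyl carbon leads to a second nitrogen, which bears a cycloheptyl ring and a benzyl group with a fluorophenoxy substituent. In the allyl group, C5 is the inner alkene carbon and C4 is the terminal one.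

Now the bonds. C5-C9 forms. C4-C5 becomes a single bond. In the product the radical centre is C4, a methylene end bonded to C5.

Two questions come next. How far apart are C5 and C9 at the saddle? How much double bond remains between C4 and C5 there?

The calculation places C5-C9 at 2.31 Å in the transition state, beside C4-C5 of length 1.34 Å at the saddle. I set the other two pictures next to that. The reactant has a C4-C5 length of 1.32 Å in the path's first minimum. The product has a C4-C5 separation of 1.48 Å at the end of the path and C5-C9 at 1.52 Å at the product end of the path.

I turn to the energy. How high is the climb, and where does the step land? Barriers count from the reactant-side minimum, as gas-phase free energy (low modes after Grimme, at 298 K and 1 atm). OrbMol v2 (a neural network potential) produced the energies and geometries. The computation finds a barrier of 1.4 kcal/mol. For the whole step I have a reaction energy that comes to -35.0 kcal/mol between the two end minima. The path started from a single starting conformer. The potential imitates ωB97M-V in def2-TZVPD.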